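`FC(F)(F)[C:1]#[N+:8][O-:3].O=C1C=CC(=O)[CH:9]=[C:6]1Cl`

Start with what sits on the four reacting atoms. C1 carries a trifluoromethyl group and is triply bonded to N8, which bears a formal positive charge. O3 is attached to N8, bears a formal negative charge and has nothing else on it. That is the whole of the first molecule, trifluoroacetonitrile oxide, `FC(F)(F)[C:1]#[N+:8][O-:3]`.

The second molecule is a chloroquinone, `O=C1C=CC(=O)[CH:9]=[C:6]1Cl`. C6 and C9 are the two ends of a ring double bond. C6 carries a chlorine atom and is bonded to one carbonyl carbon; C9 carries a hydrogen atom and is bonded to the other carbonyl carbon. Each end of this double bond therefore has a carbonyl group right beside it. The ring is six-membered, and on its other side a second double bond joins two carbons that each carry a hydrogen atom.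

Drawn as one step, the change is `FC(F)(F)[C:1]#[N+:8][O-:3].O=C1C=CC(=O)[CH:9]=[C:6]1Cl>>O=C1C=CC(=O)[C@@H:9]2[O:3][N:8]=[C:1](C(F)(F)F)[C@:6]12Cl`. The carbon of the first molecule attacks the chlorine-bearing carbon, and its oxygen attacks the hydrogen-bearing carbon: C1-C6 forms and O3-C9 forms in the same step. C1-N8 drops to a double bond, and C6-C9 drops to a single bond. The formal charges are gone from the drawn product.

The product is `O=C1C=CC(=O)[C@@:6]2(Cl)[C:1](C(F)(F)F)=[N:8][O:3][C@@H:9]12`. It has a new five-membered ring, made of C1, N8, O3, C9 and C6, which shares one edge with the old six-membered ring. The trifluoromethyl group stays on C1, now a ring carbon. The chlorine atom stays on C6, which now has four bonds to atoms other than hydrogen. The hydrogen atom stays on C9, which now also holds O3. Both carbonyl groups and the second ring double bond come through unchanged as drawn.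

A card of this reaction's class is counted over 54 reactions that we have computed ourselves, each with a path that joins its two ends; each is, as drawn, a 1,3-dipolar cycloaddition of a nitrile oxide to an alkene; all of them pair a nitrile oxide with a doubly activated cyclic alkene; this reaction, of which the same holds, is not among them. Energies are electronic energies at ωB97M-V/def2-TZVP//B3LYP-D3(BJ)/def2-SVP in the gas phase; a barrier counts from the separated molecules. On the card the middle eight tenths of the barriers run from 5.1 kcal/mol to 12.6 kcal/mol, around a median of 7.4 kcal/mol: that median is the estimate for this reaction. The card's test on itself: each member is left out in turn and given the median of the others; the mean absolute error is 2.3 kcal/mol, and 56% of the estimates lie within two kcal/mol. Calculated, this reaction's barrier is 14.4 kcal/mol. Against the card's middle eight tenths this barrier lies over the span's upper end. The estimate is 7.0 kcal/mol too low; this miss is larger than the card's mean error, 2.3 kcal/mol. At the saddle point, for C1-C6 eight of ten of the card's reactions have 2.11 Å to 2.24 Å; their median, the estimate, is 2.16 Å, and the calculation gives 2.15 Å, 0.01 Å from it; for O3-C9 eight of ten of the card's reactions have 2.20 Å to 2.38 Å; their median, the estimate, is 2.29 Å, and the calculation gives 2.26 Å, 0.03 Å from it. Of the two forming bonds, estimate and calculation have the same one as the longer: O3-C9. The saddle point is early, judged by how far the bond changes have come.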